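`C/[C:9]([C:3](N)=[CH2:7])=[NH+:5]/[CH2-:4]`

One bond has to be made: C4-C7 forms. Nothing has to break outright. I start from `C/[C:9]([C:3](N)=[CH2:7])=[NH+:5]/[CH2-:4]`. C4 is the methylene end that carries the formal negative charge, and it is bonded to N5, which carries the formal positive charge. N5 is drawn with a double bond to C9. C9 bears a methyl group and is joined to C3. C3 bears the amino group and is drawn with a double bond to the methylene end C7. So the chain runs C4, N5, C9, C3, C7, five atoms, and its two ends are the two methylene carbons.

I join the ends. C7-C3 drops to a single bond. C3-C9 rises to a double bond. C9-N5 drops to a single bond. The charges on C4 and N5 are gone in the drawing. The product is `CC1=C(N)CCN1`. At the saddle point the reacting atoms form a ring of five atoms.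

Now I need energies, and a convention for them: the level is B3LYP-D3(BJ)/def2-SVP in the gas phase and the energies are given in electronic energy, unless something else is named; a barrier is counted from the minimum at the reactant end of the path. How high is the climb to the saddle point? The calculation gives a 10.6 kcal/mol barrier in electronic energy above the minimum at the reactant end of the path at B3LYP-D3(BJ)/def2-SVP in the gas phase. Where does the path end? The calculation gives a reaction energy in electronic energy between the minima at the two ends of the path at B3LYP-D3(BJ)/def2-SVP in the gas phase that comes to -36.3 kcal/mol.

How much does the barrier move when the level changes? Saddle point and minima stay as optimised; every other level is a single point on them.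

I begin by taking the dispersion term away. The calculation then gives an 11.0 kcal/mol barrier in electronic energy above the minimum at the reactant end of the path at B3LYP/def2-SVP//B3LYP-D3(BJ)/def2-SVP in the gas phase. As for that term, at B3LYP-D3(BJ)/def2-SVP, in electronic energy, the D3(BJ) dispersion term moves the barrier, counted from the minimum at the reactant end of the path, by 0.3 kcal/mol, which counts as about the same.

Next level. The calculation gives a 10.5 kcal/mol barrier in electronic energy above the minimum at the reactant end of the path at M06-2X/def2-TZVP//B3LYP-D3(BJ)/def2-SVP in the gas phase. Against the geometry's own level, going from B3LYP-D3(BJ)/def2-SVP to M06-2X/def2-TZVP//B3LYP-D3(BJ)/def2-SVP, in electronic energy in the gas phase, moves the barrier, counted from the minimum at the reactant end of the path, by 0.1 kcal/mol, which counts as about the same. For the ends of the path the calculation gives a reaction energy in electronic energy between the minima at the two ends of the path at M06-2X/def2-TZVP//B3LYP-D3(BJ)/def2-SVP in the gas phase that comes to -41.6 kcal/mol.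

One level remains. The calculation gives a 9.1 kcal/mol barrier in electronic energy above the minimum at the reactant end of the path at ωB97M-V/def2-TZVP//B3LYP-D3(BJ)/def2-SVP in the gas phase. It also gives a reaction energy in electronic energy between the minima at the two ends of the path at ωB97M-V/def2-TZVP//B3LYP-D3(BJ)/def2-SVP in the gas phase that comes to -44.9 kcal/mol. As for the shift, going from B3LYP-D3(BJ)/def2-SVP to ωB97M-V/def2-TZVP//B3LYP-D3(BJ)/def2-SVP, in electronic energy in the gas phase, lowers the barrier, counted from the minimum at the reactant end of the path, by 1.5 kcal/mol.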